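Notes to self on a fork: one pair of starting molecules, two ways to close the ring. The partners are the azide `O=[N+]([O-])c1ccc([N:8]=[N+:6]=[N-:5])cc1` and the methyl vinyl ether `CO[CH:2]=[CH2:3]`. Reading the azide: N8 carries the nitrophenyl ring, N6 is the middle nitrogen and N5 is the terminal nitrogen. Reading the alkene: C2 carries the methoxy group and C3 is the bare methylene end. N8 and N5 are the two ends of the azide chain, and each must bond to one alkene carbon. Either way a five-membered ring of three nitrogens and two carbons results. The only thing that differs is the pairing.

One pairing is drawn as `O=[N+]([O-])c1ccc([N:8]=[N+:6]=[N-:5])cc1.CO[CH:2]=[CH2:3]>>CO[C@H:2]1[N:5]=[N:6][N:8](c2ccc([N+](=O)[O-])cc2)[CH2:3]1`. This is the substituted carbon at terminal nitrogen path: N8-C3 forms and N5-C2 forms, giving `CO[C@@H]1CN(c2ccc([N+](=O)[O-])cc2)N=N1`, where the methoxy-bearing ring carbon is bonded to the terminal nitrogen of the old azide. The other pairing is the substituted carbon at substituted nitrogen path, drawn as `O=[N+]([O-])c1ccc([N:8]=[N+:6]=[N-:5])cc1.CO[CH:2]=[CH2:3]>>CO[C@H:2]1[N:8](c2ccc([N+](=O)[O-])cc2)[N:6]=[N:5][CH2:3]1`: N8-C2 forms and N5-C3 forms, giving `CO[C@@H:2]1[CH2:3][N:5]=[N:6][N:8]1c1ccc([N+](=O)[O-])cc1`, where the methoxy-bearing ring carbon is bonded to the nitrogen that carries the nitrophenyl ring. The two products are isomers. In both drawings the carbon-carbon double bond of the alkene drops to a single bond, and N8-N6 drops to a single bond.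

Open points for later me. How high is each barrier? Which pairing comes out ahead, and by how much? What do the two products do relative to each other?

For the bonds, bond orders are Wiberg bond orders in the IAO basis, at B3LYP-D3(BJ)/def2-SVP. How far has each new bond come at the saddle point? Start with the substituted carbon at terminal nitrogen path, where the reacting atoms form a ring of five atoms at the transition state. Here N8-C3 stands at 34% of its change in bond order at the transition state of the substituted carbon at terminal nitrogen path, and N5-C2 stands at 36% of its change in bond order. As an overall figure, the two forming bonds have made 35% of their change in bond order on average.

Now the substituted carbon at substituted nitrogen path, again with a ring of five atoms at its transition state. Here N8-C2 stands at 24% of its change in bond order at the transition state of the substituted carbon at substituted nitrogen path, and N5-C3 stands at 43% of its change in bond order. As an overall figure, the two forming bonds have made 33% of their change in bond order on average.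

Next the heights. Unless something else is named, an energy here is an electronic energy at ωB97M-V/def2-TZVP on geometries from B3LYP-D3(BJ)/def2-SVP in the gas phase and a barrier is counted from the separated molecules. Setting the two paths side by side, from the substituted carbon at terminal nitrogen path to the substituted carbon at substituted nitrogen path the barrier in electronic energy above the separated molecules at ωB97M-V/def2-TZVP//B3LYP-D3(BJ)/def2-SVP in the gas phase goes down by 5.2 kcal/mol, from 23.3 kcal/mol to 18.1 kcal/mol. The substituted carbon at substituted nitrogen path is favoured over the substituted carbon at terminal nitrogen path, of the paths computed.

What sets the two saddle points apart? Start with overall progress: the mean share of their change in bond order that the two forming bonds have made at the transition state of the substituted carbon at terminal nitrogen path, 35%, and that at the transition state of the substituted carbon at substituted nitrogen path, 33%, are about the same. Where do they sit along their paths? In the calculation, the transition state is early in both paths. Do the two new bonds keep pace with each other? The synchronicity at the transition state of the substituted carbon at substituted nitrogen path, 0.71, is smaller than that at the transition state of the substituted carbon at terminal nitrogen path, 0.98. Which bond has the head start on the path with the uneven pair? At the transition state of the substituted carbon at substituted nitrogen path, N5-C3 is further along than N8-C2.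

Now the products. The reaction energy in electronic energy between the separate, relaxed molecules of the two sides at ωB97M-V/def2-TZVP//B3LYP-D3(BJ)/def2-SVP in the gas phase on the substituted carbon at substituted nitrogen path, -32.7 kcal/mol, is lower than that on the substituted carbon at terminal nitrogen path, -30.2 kcal/mol.

One closing look, at the level that produced the geometries: the barrier in electronic energy above the separated molecules at B3LYP-D3(BJ)/def2-SVP in the gas phase on the substituted carbon at terminal nitrogen path, 16.3 kcal/mol, is higher than that on the substituted carbon at substituted nitrogen path, 10.8 kcal/mol.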